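The bonds to make and break can be read from the drawing, `C/[N:5]=[C:7](\C)[O:9][c:3]1ccccc1C1CC1>>C[N:5]([C:7](C)=[O:9])[c:3]1ccccc1C1CC1`: C3-N5 forms and C3-O9 breaks.

The step drawn here, read from left to right, is a Chapman rearrangement.

The molecule on the left is an aryl imidate, and the two molecules are isomers. In it, C7 has three neighbours: the carbon of a methyl group, N5 through a double bond, and O9 through a single bond. O9 is the link between C7 and the benzene ring, which it joins at C3. N5 has two neighbours, C7 and the carbon of its own methyl group. C3 is a ring carbon with O9 as its substituent, and the ring carbon beside it bears a cyclopropyl group, the one other substituent on the benzene ring. The molecule on the right is an amide, with the aryl group on nitrogen. N5 has three neighbours here, C3, C7 and its methyl carbon, and carries three single bonds. O9 has C7 as its one neighbour and is now the carbonyl oxygen. O9-C7 rises to a double bond and C7-N5 drops to a single bond. The cyclopropyl-bearing ring carbon now stands beside the ring carbon that carries nitrogen.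

The geometries come from B3LYP-D3(BJ)/def2-SVP and stay the same at both levels; a reaction energy is the difference between the reactant and the product, each at its lowest located minimum; the comparison is of electronic energies in the gas phase.

For this step the calculation gives a reaction energy of -19.4 kcal/mol at M06-2X/def2-TZVP and of -20.0 kcal/mol at ωB97M-V/def2-TZVP; the shift is -0.6 kcal/mol.

Within the class, over 151 counted steps, the shift has its median at -1.2 kcal/mol; -1.7 kcal/mol to -0.7 kcal/mol holds eight of ten; this step, one of those counted, lies over that span.

On a further step of the class, take 1.2 kcal/mol off the value at M06-2X/def2-TZVP, and the result estimates its reaction energy at ωB97M-V/def2-TZVP, give or take 0.5 kcal/mol, as far as that span reaches from the median; that margin is on the change of level alone.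

For this step the rule yields -19.4 kcal/mol less 1.2 kcal/mol, that is -20.6 kcal/mol; the value computed at ωB97M-V/def2-TZVP is -20.0 kcal/mol; the difference, 0.6 kcal/mol, is outside the margin.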